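Groups at the reacting atoms first, straight off the drawing: `Fc1ccc([C:4]#[N+:6][O-:9])cc1.C[C:5]1=[CH:3]C1>>C[C@@:5]12C[C@@H:3]1[C:4](c1ccc(F)cc1)=[N:6][O:9]2`. As drawn, from left to right, this step is a 1,3-dipolar cycloaddition of a nitrile oxide to an alkene. On the left stands the nitrile oxide `[O-:9][N+:6]#[C:4]c1ccc(F)cc1`: C4 carries a phenyl ring with fluorine para to it, C4 is triple-bonded to N6, N6 bears the plus charge, and O9 at the end of the chain bears the minus charge. Its partner is `C[C:5]1=[CH:3]C1`, a cyclopropene: a three-membered ring with its double bond between C3 and C5 and an unlabelled methylene carbon as third member. C5 bears a methyl group, C3 a single hydrogen. On the right is one neutral, fused bicyclic molecule, `C[C@@:5]12C[C@@H:3]1[C:4](c1ccc(F)cc1)=[N:6][O:9]2`. C4-C3 forms, joining the aryl-bearing carbon to the hydrogen-bearing ring carbon. O9-C5 forms, joining the oxygen end of the dipole to the methyl-bearing carbon. No bond is gone outright: C4-N6 drops to a double bond, and C3-C5 drops to a single bond. The new five-membered ring holds C3, C4, N6, O9 and C5, and it shares C3-C5 with the three-membered ring. C5 ends up with four neighbours: the methyl group, the methylene carbon, C3 and O9. Only the level of the energy changes: the geometries are those of B3LYP-D3(BJ)/def2-SVP; a reaction energy is the difference between the separate, relaxed molecules of the two sides; the comparison is of electronic energies in the gas phase. At B3LYP-D3(BJ)/def2-SVP this step's reaction energy is -68.8 kcal/mol; at ωB97M-V/def2-TZVP it is -75.7 kcal/mol: a shift of -6.9 kcal/mol. Within the class, over 1,539 counted steps, the shift has a median of -7.2 kcal/mol, eight of ten from -9.6 kcal/mol to -5.8 kcal/mol; among those counted, this step lies inside that span. With a further step of this class in hand, its reaction energy at B3LYP-D3(BJ)/def2-SVP less 7.2 kcal/mol stands for the one at ωB97M-V/def2-TZVP, with a margin of 2.4 kcal/mol (how far the span above reaches from its median); the margin tells how well the one level can stand in for the other in this class, not how accurate either is. On this step: -68.8 kcal/mol less 7.2 kcal/mol gives -76.0 kcal/mol, against -75.7 kcal/mol at ωB97M-V/def2-TZVP, 0.3 kcal/mol away, inside the margin.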